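Let us start with what stands on the board. One partner is `[O:6]=[C:3](O)O`: its carbon C3 carries two hydroxyl groups and a doubly bonded oxygen, O6. The other is `C[C:4]([NH2:9])=O`: its carbon C4 carries a methyl group, a carbonyl oxygen and the amino nitrogen N9. The product is `C[C:4](=O)[O:6][C:3]([NH2:9])(O)O`. Reading across, N9-C3 forms, C4-O6 forms and C4-N9 breaks. C3-O6 drops to a single bond. The amino group keeps both of its hydrogens and the hydroxyl groups keep theirs. The four reacting atoms C3, O6, C4 and N9 close a ring of four atoms at the transition state.

What would one guess from the drawing alone? The forecaster reasoned that a four-membered ring with no proton moving should be costly. It reasoned that the bond between C4 and N9 is strengthened by the neighbouring acetyl carbonyl, so it expected a barrier above that of a simple addition. On the sequence, the forecaster pictured O6 attacking C4 as the opening event. It expected N9 to swing over to C3 only afterwards, and it expected the cleavage at C4 to come at the end. The forecaster thought that this cleavage would be the decisive event and that the product would lie high in energy, so it expected a late transition state. It expected a single saddle with separate phases, attack and then nitrogen transfer, which it judged to be two stages.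

Now we walk the path, and we need our conventions: barriers are counted from the complex of the two partners; unless something else is named they are given in electronic energy, in the gas phase, at B3LYP-D3(BJ)/def2-SVP. Likewise, bond orders are Wiberg bond orders in the IAO basis and charges are IAO charges.

We begin at the reactant end of the stretch and look at where the nitrogen and the oxygen stand relative to their new carbon partners: at 1% of the stretch of the path in which the bonds change the electronic energy at B3LYP-D3(BJ)/def2-SVP in the gas phase is 16.6 kcal/mol above the complex of the two partners, with N9-C3 at 2.25 Å (bond order 0.08), C4-O6 at 2.49 Å (0.01), C4-N9 at 1.39 Å (1.13).

Next we go to the top of the profile and look at the same three bonds in the ring: at 51% of that stretch the energy is 48.5 kcal/mol, with N9-C3 at 1.54 Å (bond order 0.79), C4-O6 at 1.87 Å (0.37), C4-N9 at 1.69 Å (0.63). For the location of the saddle, the transition state comes at 51% of the stretch of the path in which the bonds change. On that question of position, the blind forecast that the transition state would be late does not hold: judged by how far the bond changes have come, the transition state is central.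

Which bond moves when? The calculation gives a clear word on the nitrogen's new bond: along the path N9-C3 changes before C4-O6. Likewise, along the path N9-C3 changes before C4-N9. The forecaster's guess that O6 would attack C4 before N9 swung over to C3 does not hold. For the two bonds at C4, the blind forecast that C4-O6 would change before C4-N9 along the path has the bond orders leaning against it: they put the change in C4-N9 ahead at the saddle, though not by enough on every measure for a firm call. On the number of phases, the forecast that the path would run in two stages does not hold: along the path the bonds change in one stage.

How high is the climb? The calculation gives a 48.5 kcal/mol barrier in electronic energy above the complex of the two partners at B3LYP-D3(BJ)/def2-SVP in the gas phase. On the same geometries the calculation gives a 46.7 kcal/mol barrier in electronic energy above the complex of the two partners at ωB97M-V/def2-TZVP//B3LYP-D3(BJ)/def2-SVP in the gas phase. As to the height, the blind forecast of 45.0 kcal/mol for the barrier in electronic energy above the complex of the two partners at B3LYP-D3(BJ)/def2-SVP in the gas phase came out 3.5 kcal/mol too low.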